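`C[C@@H:6]1[C:5](=O)[CH:3]=[C:4]1c1c(F)c(F)c(F)c(F)c1F>>C/[CH:6]=[C:4](/c1c(F)c(F)c(F)c(F)c1F)[CH:3]=[C:5]=O`

`CCOC(=O)[C:4]1=[CH:3][C:5](=O)[C@@H:6]1C>>CCOC(=O)/[C:4]([CH:3]=[C:5]=O)=[CH:6]/C`

One class holds both reactions shown: taken from left to right as drawn, either one is an electrocyclic ring opening of a cyclobutenone to a vinylketene.

Same skeleton in the pentafluorophenyl member and the ethoxycarbonyl member: the left-hand side is a four-membered carbon ring, C3, C4, C6 and C5 in that order around it, with a ring ketone at C5, a ring double bond between C3 and C4, and a methyl group plus one hydrogen on C6. The right-hand side of each is an open chain, C6 to C4 to C3 to C5, ending in a ketene at C5. Bond changes, identical for both: C5-C6 breaks, and that is the one connection lost. No pair of atoms is newly joined. C3-C4 drops to a single bond. C4-C6 rises to a double bond. C5-C3 rises to a double bond as well, and C5 then carries two double bonds, one to C3 and one to its oxygen.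

The one changed group sits on C4. In the pentafluorophenyl member it is a pentafluorophenyl group, attached through a ring carbon; in the ethoxycarbonyl member it is an ethoxycarbonyl group, attached through its carbonyl carbon. Note the position: C4 is an atom whose bonds change, so the group stands directly on such an atom on both sides. On the left C4 is a ring alkene carbon; on the right it is the chain carbon between C3 and C6. C4 is neither end of the broken bond, but it is bonded to C6, one of those ends.

The four numbers rest on the structures optimised in the gas phase; two reaction energies within 1.0 kcal/mol of each other are too close to call; otherwise the more negative one is named as the lower; a reaction energy is, for both members, the difference between the reactant and the product, each at its lowest located minimum, left-hand side subtracted from right-hand side; what is compared throughout is the electronic reaction energy at B3LYP-D3(BJ)/def2-SVP.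

The reaction energies in the gas phase are 0.5 kcal/mol (the pentafluorophenyl member) and -10.6 kcal/mol (the ethoxycarbonyl member): the ethoxycarbonyl member is lower in reaction energy by 11.1 kcal/mol.

Taken in a conductor-like polarizable continuum model of toluene, the reaction energy is 1.2 kcal/mol in the pentafluorophenyl member's case and -9.8 kcal/mol in the ethoxycarbonyl member's, so that the ethoxycarbonyl member lies 11.0 kcal/mol lower.

Run the ethoxycarbonyl member's reaction forwards and the pentafluorophenyl member's backwards, on paper: the energy of that exchange is the ethoxycarbonyl member's reaction energy less the pentafluorophenyl member's.

Putting the conductor-like model of toluene in place of the gas phase shifts the pentafluorophenyl member's reaction energy by +0.7 kcal/mol and the ethoxycarbonyl member's by +0.8 kcal/mol: the difference goes from -11.1 kcal/mol to -11.0 kcal/mol, a change of 0.1 kcal/mol.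

Within the class (275 counted pairs from 256 reactions), one reaction energy shifts by 1.0 kcal/mol and a pair's difference by 0.3 kcal/mol (median sizes); in eight pairs out of ten the difference changes by 0.5 kcal/mol at most; 198 pairs can be ranked in the gas phase, and in the conductor-like model of toluene the ranking is unchanged in 188, reversed in none and lost, as too close, in 10; this pair is part of that count.

For one more pair from the class, the difference in the conductor-like model of toluene can be put equal to the one in the gas phase, a rule that is off by 0.5 kcal/mol or less eight times out of ten; in 188 of the 198 ranked pairs the lower member stays the same; the 0.3 kcal/mol of a difference compares with 1.0 kcal/mol for a reaction energy on its own: at least double; the counts compare one setting with the other and give no verdict on the continuum model.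

Held against that rule, this pair's difference changes by 0.1 kcal/mol, within the rule's 0.5 kcal/mol; the ranking is the same both times: the ethoxycarbonyl member lies lower in the gas phase and in the conductor-like model of toluene.

How often such an estimate holds was counted on some computed cases of the class; for further cases it may hold less often.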